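`C[CH:3]([CH:2]=[CH2:1])[CH2:9][CH2:6]N`

Bonds to make and break: C1-H6, H6-C6 and C3-C9, all in `C[CH:3]([CH:2]=[CH2:1])[CH2:9][CH2:6]N>>C/[CH:3]=[CH:2]\[CH3:1].N[CH:6]=[CH2:9]`. The steps classed with this one are steps that start from one molecule, taken from two public data sets and computed anew; they share one pattern of bonds with it: a carbon-hydrogen bond forms, a carbon-carbon bond breaks, a carbon-hydrogen bond breaks, two carbon-carbon single bonds become double bonds and a carbon-carbon double bond becomes a single bond. Membership goes by the changing bonds and by which of them share an atom, not by what else the molecule bears; the largest member has 10 non-hydrogen atoms.

The reactant is an open-chain primary amine with a terminal alkene. C6 carries the amino group, H6 and one further hydrogen, and is joined to the methylene carbon C9. C9 is joined to C3, which carries a methyl group and one hydrogen. C3 is joined to C2, and C2 is double-bonded to the terminal methylene carbon C1. H6 passes from C6 to C1: H6-C6 breaks and C1-H6 forms. C3-C9 breaks, and the chain comes apart into two molecules. At the saddle point the reacting atoms C1, C2, C3, C9, C6 and H6 form a ring of six atoms. C6-C9 rises to a double bond, giving an enamine in which C6 bears the amino group and one hydrogen and C9 is a terminal methylene. C3-C2 rises to a double bond and C1-C2 drops to a single bond, giving a butene, drawn cis, with C1 now a methyl group bearing the former H6.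

B3LYP-D3(BJ)/def2-SVP, gas phase, for energies, geometries and harmonic frequencies alike; in this class one molecule passes through the saddle point, and both barriers count from the minimum at the reactant end of the path. No vibration is ever at rest; what all of them keep at absolute zero is the zero-point energy, and its change enters the barrier. This step's barrier goes from 52.3 kcal/mol in electronic energy to 47.8 kcal/mol with zero-point energy: by -4.5 kcal/mol. 41 steps of the class are counted: their median correction is -4.3 kcal/mol, and four of five run from -5.2 kcal/mol to -3.6 kcal/mol; this step's correction lies inside that range. With 4.3 kcal/mol taken off, the electronic barrier met the barrier with zero-point energy within 0.9 kcal/mol in at least four of five counted steps; the same serves for a further step of the class. Here: 52.3 kcal/mol less 4.3 kcal/mol leaves 48.0 kcal/mol, against 47.8 kcal/mol computed: 0.2 kcal/mol apart, inside the margin.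

How often such an estimate holds was counted on some computed cases of the class; for further cases it may hold less often.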